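On the board we have a single chain: an imidate end, with its carbon-nitrogen double bond, joined through oxygen and a methylene group to a carbon that bears two hydroxyl groups and a carboxylic acid group.

`[H]/[N:1]=[CH:9]/OC[C:6](O)([OH:3])[C:7](=O)O>>O=[C:7](O)[CH:9](OC[C:6](O)=[O:3])[NH2:1]`

As drawn, C9-C7 and N1-H3 form, while C7-C6 and O3-H3 break, and the reacting atoms make a ring of six at the transition state.

The Wiberg bond orders (IAO basis, at B3LYP-D3(BJ)/def2-SVP) of the bonds that change, each at the reactant end of the path, at the transition state and at the product end: C9-C7 0.00, 0.21, 0.91; N1-H3 0.13, 0.71, 0.89; C7-C6 0.88, 0.41, 0.00; O3-H3 0.74, 0.18, 0.00; C6-O3 1.02, 1.46, 1.80; C9-N1 1.83, 1.45, 1.09.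

O3-H3 is the bond of one of the two hydroxyl groups on the diol carbon, and C9-C7 joins the imidate carbon to the carbon of the acid group; among the bonds that form or break the one furthest along at the transition state is O3-H3, which breaks, at 76% of its change in bond order; the one least far along is C9-C7, which forms, at 23%.

The synchronicity at the transition state is 0.78: it is counted only over the bonds that form or break (C9-C7, N1-H3, C7-C6 and O3-H3), not over those that only change their order, and 1 would mean that all of them have gone through the same share of their change in bond order.

Again reactant end, transition state, product end of the path: the named atoms' IAO charges, at B3LYP-D3(BJ)/def2-SVP, in e: C7 0.49, 0.30, 0.50; C6 0.37, 0.44, 0.51; O3 -0.53, -0.52, -0.44; H3 0.33, 0.29, 0.26; N1 -0.48, -0.41, -0.54; C9 0.25, 0.26, 0.14.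

C7 is the carbonyl carbon of the carboxylic acid group, the one that leaves the diol carbon C6 and ends up on C9, next to the new amino group. In the calculation, at the transition state C7 is more negative than at the reactant end of the path, by 0.19 e, and than at the product end, by 0.20 e.

Taken together, the named atoms bear less charge, whatever its sign, at the transition state than at either end of the path.

Reactant end of the path, transition state, product end: in that order, the sum of the Wiberg orders of the changing bonds that end at one atom: C7 (C9-C7 and C7-C6): 0.88, 0.62, 0.91, the transition state's the lowest of the three.

Lowest at the transition state, by 0.10 or more against both ends, in 95, neither lowest nor highest by that much in 5, highest in 0: that is how the sum of the orders of an atom's changing bonds stands in every 100 named atoms, in the steps computed for this set as this one was, that have two or more such bonds and are more negative at the transition state than at either end of the path; C7 is among the 95 with the lowest sum at the transition state.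

For this transfer of the acid group from C6 to C9, with H3 passing from oxygen to nitrogen in the same step, we get from the calculation a 52.2 kcal/mol barrier in electronic energy above the minimum at the reactant end of the path at ωB97M-V/def2-TZVP//B3LYP-D3(BJ)/def2-SVP in the gas phase.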